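How high is the barrier of the step `COC(=O)[CH2:4][C:1](C)(C)[Se@:8](C)=[O:3]>>COC(=O)[CH:4]=[C:1](C)C.C[Se:8][OH:3]`, and how does its number change with the kind of energy, the level and the medium?

C1 carries two methyl groups and Se8. C4, next to it, carries the ester group and H4. Se8 also carries a methyl group and O3. The bond H4-O3 forms, H4-C4 and C1-Se8 break, Se8-O3 drops to a single bond, and C4-C1 rises to a double bond, giving `COC(=O)C=C(C)C` and `C[Se]O`. The step drawn here, read from left to right, is a selenoxide syn elimination.

The forecaster pictured O3 reaching back for H4 as selenium left C1 in one motion. It reasoned that the C1-Se8 bond would be weak on a carbon with two methyl groups. It thought that H4 would transfer easily from a carbon bearing the ester group, and that the ester carbonyl would stabilise the charge building at C4. The forecaster expected the basic oxygen and the compact ring to keep the climb below that of an unactivated thermal elimination. For the reaction energy, the forecaster expected the new H4-O3 bond and a conjugated trisubstituted double bond to outweigh the weak carbon-selenium bond, the activated H4-C4 bond and the partial double character of the selenium-oxygen bond. It concluded that the step should be downhill in electronic energy.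

For the height of the saddle point, unless the sentence names something else, read every energy as electronic energy at ωB97M-V/def2-TZVP on geometries from B3LYP-D3(BJ)/def2-SVP in the gas phase and every barrier as measured from the reactant at its lowest located minimum. The calculation gives a 17.0 kcal/mol barrier in electronic energy above the reactant at its lowest located minimum at ωB97M-V/def2-TZVP//B3LYP-D3(BJ)/def2-SVP in the gas phase. The blind forecast of 17.0 kcal/mol for the barrier in electronic energy above the reactant at its lowest located minimum at ωB97M-V/def2-TZVP//B3LYP-D3(BJ)/def2-SVP in the gas phase came out exactly right, which counts as a hit.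

Other kinds of energy give other numbers for the same saddle point. Zero-point energy comes in with a 13.9 kcal/mol barrier in electronic energy with zero-point energy above the reactant at its lowest located minimum at ωB97M-V/def2-TZVP//B3LYP-D3(BJ)/def2-SVP in the gas phase. Enthalpy gives a 13.5 kcal/mol barrier in enthalpy above the reactant at its lowest located minimum at ωB97M-V/def2-TZVP//B3LYP-D3(BJ)/def2-SVP in the gas phase. The harmonic treatment yields a 14.9 kcal/mol barrier in free energy (harmonic, 1 atm) above the reactant at its lowest located minimum at ωB97M-V/def2-TZVP//B3LYP-D3(BJ)/def2-SVP in the gas phase. The treatment of low modes after Grimme places each vibration's entropy between that of a harmonic oscillator and that of a free rotor, closer to the rotor the softer the vibration, and leaves zero-point energy and enthalpy harmonic. It yields a 14.3 kcal/mol barrier in free energy (low modes after Grimme, 1 atm) above the reactant at its lowest located minimum at ωB97M-V/def2-TZVP//B3LYP-D3(BJ)/def2-SVP in the gas phase. The molar standard state goes with a 14.9 kcal/mol barrier in free energy (harmonic, 1 M) above the reactant at its lowest located minimum at ωB97M-V/def2-TZVP//B3LYP-D3(BJ)/def2-SVP in the gas phase and with a 14.3 kcal/mol barrier in free energy (low modes after Grimme, 1 M) above the reactant at its lowest located minimum at ωB97M-V/def2-TZVP//B3LYP-D3(BJ)/def2-SVP in the gas phase.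

The same geometries also serve other levels. On the geometries optimised at B3LYP-D3(BJ)/def2-SVP, the saddle point's and those of the minima on both sides, the barrier in electronic energy above the reactant at its lowest located minimum in the gas phase comes to 10.3 kcal/mol at B3LYP-D3(BJ)/def2-SVP, 12.6 kcal/mol at B3LYP/6-31G(d), 15.4 kcal/mol at M06-2X/6-31G(d), 13.2 kcal/mol at PBE0-D3(BJ)/def2-TZVP and 17.0 kcal/mol at ωB97M-V/def2-TZVP. With B3LYP-D3(BJ)/def2-SVP as the reference, B3LYP/6-31G(d)//B3LYP-D3(BJ)/def2-SVP gives a barrier, counted from the reactant at its lowest located minimum, that is 2.3 kcal/mol higher, in electronic energy in the gas phase. Likewise, with B3LYP-D3(BJ)/def2-SVP as the reference, M06-2X/6-31G(d)//B3LYP-D3(BJ)/def2-SVP gives a barrier, counted from the reactant at its lowest located minimum, that is 5.1 kcal/mol higher, in electronic energy in the gas phase. In the same comparison, with B3LYP-D3(BJ)/def2-SVP as the reference, PBE0-D3(BJ)/def2-TZVP//B3LYP-D3(BJ)/def2-SVP gives a barrier, counted from the reactant at its lowest located minimum, that is 2.9 kcal/mol higher, in electronic energy in the gas phase.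

The medium comes last. At B3LYP-D3(BJ)/def2-SVP, in electronic energy, a conductor-like polarizable continuum model of toluene in place of the gas phase raises the barrier, counted from the reactant at its lowest located minimum, by 1.7 kcal/mol, and at B3LYP-D3(BJ)/def2-SVP, in electronic energy, the SMD (solvation model based on density) continuum model of toluene in place of the gas phase raises the barrier, counted from the reactant at its lowest located minimum, by 1.3 kcal/mol. At B3LYP-D3(BJ)/def2-SVP, in electronic energy, a conductor-like polarizable continuum model of acetonitrile in place of the gas phase raises the barrier, counted from the reactant at its lowest located minimum, by 3.2 kcal/mol, and at B3LYP-D3(BJ)/def2-SVP, in electronic energy, the SMD (solvation model based on density) continuum model of acetonitrile in place of the gas phase raises the barrier, counted from the reactant at its lowest located minimum, by 2.4 kcal/mol.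

Now to where the step leads. The path ends with a reaction energy of -8.6 kcal/mol in electronic energy between the minima at the two ends of the path at ωB97M-V/def2-TZVP//B3LYP-D3(BJ)/def2-SVP in the gas phase. The level used for the geometries has a reaction energy of -11.8 kcal/mol in electronic energy between the minima at the two ends of the path at B3LYP-D3(BJ)/def2-SVP in the gas phase. The products, once apart, give a reaction energy of -0.4 kcal/mol in electronic energy between the separate, relaxed molecules of the two sides at ωB97M-V/def2-TZVP//B3LYP-D3(BJ)/def2-SVP in the gas phase. The blind forecast of -14.0 kcal/mol for the reaction energy in electronic energy between the separate, relaxed molecules of the two sides at ωB97M-V/def2-TZVP//B3LYP-D3(BJ)/def2-SVP in the gas phase came out 13.6 kcal/mol too low.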